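`C=[CH:1]C.N=[C:3]=[N:9]C=O`

Which atoms make up the ring in which the bonds change? At the saddle point, you find C1, C3, N9 and H1 as the reacting atoms, in a ring of four. Now take the reaction as drawn: `C=[CH:1]C.N=[C:3]=[N:9]C=O>>[H]/N=[C:3](/[NH:9]C=O)[C:1](=C)C`. The class of this step gathers steps that start from two molecules, drawn from a public data set and recomputed at one level, in each of which, as here, a carbon-carbon bond forms, a hydrogen-nitrogen bond forms, a carbon-hydrogen bond breaks and a carbon-nitrogen double bond becomes a single bond. Membership goes by the changing bonds and by which of them share an atom, not by what else the molecules bear; the largest member has 10 non-hydrogen atoms.

What are the two molecules? One is propene, `C=[CH:1]C`. Its central carbon, C1, bears a methyl group, a methylene end through the double bond, and the hydrogen H1. The other is a carbodiimide, `N=[C:3]=[N:9]C=O`. Its central carbon, C3, stands between two nitrogens, and a double bond joins it to each of them. One of these nitrogens carries a hydrogen; the other, N9, carries a formyl group. Which bonds change, then? C1-H1 breaks and N9-H1 forms, and you can follow H1 from carbon to nitrogen. C3-C1 forms and joins the two molecules, while N9-C3 drops to a single bond. What is new in the product? C1 now bears C3 where H1 stood, N9 now bears the former H1 beside its formyl group, and C3 now carries C1, N9 and the nitrogen with its hydrogen.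

Measured from the separated molecules, the two barriers share one level, B3LYP-D3(BJ)/def2-SVP in the gas phase, which also gave geometries and harmonic frequencies; in this class two molecules meet at the saddle point. At absolute zero the vibrations still hold energy, the zero-point energy; its change up to the saddle point corrects the electronic barrier. -1.1 kcal/mol: that is the correction of this step, whose barrier is 53.6 kcal/mol in electronic energy and 52.5 kcal/mol with zero-point energy. 75 steps of the class are counted: their median correction is -1.8 kcal/mol, and four of five run from -2.5 kcal/mol to -0.5 kcal/mol; this step's correction lies inside that range. Taking 1.8 kcal/mol off the electronic barrier of each of these steps gave the one with zero-point energy to within 1.3 kcal/mol in at least four cases in five: the margin to keep. The rule's answer for this step is 51.8 kcal/mol, the calculated barrier 52.5 kcal/mol; they part by 0.7 kcal/mol: inside the margin.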